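Which bonds are made and broken in the step `C/[C:8](C(=O)O)=[C:3](/[OH:4])[CH:1]=O>>[H]/[O+:4]=[C-:3]\[C:8](C)(C(=O)O)[CH:1]=O`, and how is its barrier corrected? C8-C1 has to be made and C3-C1 has to be broken. This step is classed by the bonds that change in it: a carbon-carbon bond forms, a carbon-carbon bond breaks, a carbon-oxygen single bond becomes a double bond and a carbon-carbon double bond becomes a single bond; the other members are steps that start from one molecule, taken from a public data set and computed anew, that share this pattern. Membership goes by the changing bonds and by which of them share an atom, not by what else the molecule bears; the largest member has 10 non-hydrogen atoms. The reactant is an open-chain enol with no formal charge. Its carbon-carbon double bond joins C8 and C3. C8 carries a methyl group and a carboxylic acid group; C3 carries the hydroxyl oxygen O4 and the formyl carbon C1, which holds one hydrogen and a doubly bonded oxygen. The three carbons C1, C3 and C8 make a chain with C3 in the middle. The formyl group stands on C3 in the reactant and on C8 in the product, and the middle atom of the chain becomes C8. C3-O4 rises to a double bond and C3-C8 drops to a single bond. At the saddle point C1, C3 and C8 form a ring of three atoms, with O4 outside it. In the product, C8 is a saturated carbon with four carbon neighbours. C3 has two neighbours, C8 and O4, and a formal negative charge, while O4 bears its hydrogen and a formal positive charge. The two barriers are taken from the minimum at the reactant end of the path; one level serves throughout, B3LYP-D3(BJ)/def2-SVP in the gas phase, for geometries and harmonic frequencies too; in this class one molecule passes through the saddle point. Zero-point energy is what a molecule's vibrations keep at absolute zero; a barrier takes in its change from starting point to saddle point. For this step the calculation gives 66.0 kcal/mol in electronic energy and 64.2 kcal/mol with zero-point energy: its correction is -1.8 kcal/mol. 65 steps of the class are counted: their median correction is -1.9 kcal/mol, and four of five run from -2.5 kcal/mol to -1.4 kcal/mol; this step's correction lies inside that range. The rule to carry over: electronic barrier less 1.9 kcal/mol gives the barrier with zero-point energy, within 0.6 kcal/mol for at least four in five counted steps. The rule's answer for this step is 64.1 kcal/mol, the calculated barrier 64.2 kcal/mol; they part by 0.1 kcal/mol: inside the margin.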